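`C[C:1](C)=[N:9]/[C:5](C)=[N:4]/N`

One new bond has to be made: C1-N4 forms, and no bond is broken outright. Around it the drawn double bonds change places. C1-N9 drops to a single bond, C5-N9 rises to a double bond, and C5-N4 drops to a single bond.

What are the two structures? The open chain is `C[C:1](C)=[N:9]/[C:5](C)=[N:4]/N`. C1 carries two methyl groups and is doubly bonded to N9. N9 is singly bonded to C5, which bears one methyl group and is doubly bonded to N4. N4 in turn carries the terminal amino nitrogen. The closed form is `C[C:1]1(C)[N:9]=[C:5](C)[N:4]1N`, in which C1, N9, C5 and N4 make up a ring of four atoms, with the amino group still on N4 and both methyl groups still on C1.

How do the reacting atoms stand at the saddle point? C1 and N4 are the two ends of the chain C1, N9, C5, N4, so closing the bond between them brings just these atoms round, and at the transition state the reacting atoms form a ring of four atoms.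

Where do the geometries come from, and how are the energies counted? For everything below, the level is B3LYP-D3(BJ)/def2-SVP in the gas phase and the energies are given in electronic energy, unless something else is named; a barrier is counted from the minimum at the reactant end of the path. The saddle point and the minima on both sides were optimised there; each other level named below is a single point on those geometries.

How high is the barrier at the level of the geometries? The ring closure comes with a 30.2 kcal/mol barrier in electronic energy above the minimum at the reactant end of the path at B3LYP-D3(BJ)/def2-SVP in the gas phase.

What do the other levels give for the same climb? With the dispersion term left out, the result is a 30.6 kcal/mol barrier in electronic energy above the minimum at the reactant end of the path at B3LYP/def2-SVP//B3LYP-D3(BJ)/def2-SVP in the gas phase. The next level yields a 32.1 kcal/mol barrier in electronic energy above the minimum at the reactant end of the path at M06-2X/def2-TZVP//B3LYP-D3(BJ)/def2-SVP in the gas phase. The remaining one returns a 29.8 kcal/mol barrier in electronic energy above the minimum at the reactant end of the path at ωB97M-V/def2-TZVP//B3LYP-D3(BJ)/def2-SVP in the gas phase.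

Where does the ring lie against the open chain? At the geometries' own level the calculation finds a 12.7 kcal/mol reaction energy in electronic energy between the minima at the two ends of the path at B3LYP-D3(BJ)/def2-SVP in the gas phase. In the same order of levels there follow a 13.3 kcal/mol reaction energy in electronic energy between the minima at the two ends of the path at B3LYP/def2-SVP//B3LYP-D3(BJ)/def2-SVP in the gas phase, then a 9.8 kcal/mol reaction energy in electronic energy between the minima at the two ends of the path at M06-2X/def2-TZVP//B3LYP-D3(BJ)/def2-SVP in the gas phase. The series closes with an 8.1 kcal/mol reaction energy in electronic energy between the minima at the two ends of the path at ωB97M-V/def2-TZVP//B3LYP-D3(BJ)/def2-SVP in the gas phase.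

How large is each shift of the barrier against the geometries' own level? To begin, set against B3LYP-D3(BJ)/def2-SVP, B3LYP/def2-SVP//B3LYP-D3(BJ)/def2-SVP moves the barrier, counted from the minimum at the reactant end of the path, by 0.4 kcal/mol, which counts as about the same, both in electronic energy in the gas phase. Next, set against B3LYP-D3(BJ)/def2-SVP, M06-2X/def2-TZVP//B3LYP-D3(BJ)/def2-SVP raises the barrier, counted from the minimum at the reactant end of the path, by 1.8 kcal/mol, both in electronic energy in the gas phase. Finally, set against B3LYP-D3(BJ)/def2-SVP, ωB97M-V/def2-TZVP//B3LYP-D3(BJ)/def2-SVP moves the barrier, counted from the minimum at the reactant end of the path, by 0.4 kcal/mol, which counts as about the same, both in electronic energy in the gas phase.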